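`CC(C)[C:3]([O:1][CH2:9][CH:5]=[CH2:8])=[S:7]>>CC(C)[C:3](=[O:1])[S:7][CH2:8][CH:5]=[CH2:9]`

`c1coc([C:3]([O:1][CH2:9][CH:5]=[CH2:8])=[S:7])n1>>c1coc([C:3](=[O:1])[S:7][CH2:8][CH:5]=[CH2:9])n1`

As drawn, from left to right, either reaction is a [3,3] rearrangement of an O-allylic thiono compound to the S-allylic thiolo compound, drawn as one step.

One change separates the two drawings: the group on C3. The isopropyl member, drawn first, has an isopropyl group there, bound through its central carbon; the oxazol-2-yl member, drawn second, has an oxazol-2-yl group, a five-membered ring bound through the ring carbon that stands between the ring oxygen and the ring nitrogen. The rest of each reactant is shared. C3 bears S7 as a double-bonded sulfur and O1 as a single-bonded oxygen, and O1 carries the allyl chain C9-C5-C8, with the double bond between C5 and C8. In both members S7-C8 forms and O1-C9 breaks. C3-O1 rises to a double bond and S7-C3 drops to a single bond; C9-C5 rises to a double bond and C5-C8 drops to a single bond. The varied group stands on C3, an atom that neither gains nor loses a bond as drawn, directly next to O1 and S7, two of the atoms that do. Each product has a carbonyl at C3, with O1 as its oxygen, and S7 carries the allyl chain through C8, with the double bond between C5 and C9.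

A gap is called only where it is larger than 1.0 kcal/mol; the numbers compared are electronic energies at B3LYP-D3(BJ)/def2-SVP; the two barriers have one kind of zero: the reactant at its lowest located minimum; the geometries come from the gas phase for both media.

In the gas phase the barrier is 30.1 kcal/mol for the isopropyl member and 28.0 kcal/mol for the oxazol-2-yl member, a gap of 2.1 kcal/mol with the oxazol-2-yl member as the lower.

In a conductor-like polarizable continuum model of acetonitrile the calculation gives 28.0 kcal/mol for the isopropyl member and 25.8 kcal/mol for the oxazol-2-yl member; the oxazol-2-yl member's is the lower by 2.2 kcal/mol.

The change from the gas phase to the conductor-like model of acetonitrile moves the isopropyl member's barrier by -2.1 kcal/mol and the oxazol-2-yl member's by -2.2 kcal/mol; the gap between the two, counted as the oxazol-2-yl member's barrier less the isopropyl member's, changes from -2.1 kcal/mol to -2.2 kcal/mol, by 0.1 kcal/mol.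

Over 143 counted pairs, made of 121 reactions of this class, 1.6 kcal/mol is the median size of a barrier's move and 0.5 kcal/mol that of a gap's; eight of ten gaps move by 1.3 kcal/mol or less; 79 of the pairs have a gap that is called in the gas phase: in the conductor-like model of acetonitrile the order is kept in 53 of these, turned round in none and too close to call in 26; this pair is one of those counted.

With a further pair of the class in view, the estimate of the gap in the conductor-like model of acetonitrile is the gap in the gas phase, to within 1.3 kcal/mol in eight cases of ten; the barriers themselves move at least twice as far: 1.6 kcal/mol in the median against 0.5 kcal/mol; the 1.3 kcal/mol comes from the spread of the gaps' moves and holds nothing of the error of the continuum model.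

With 0.1 kcal/mol, the move of this pair's gap lies within the 1.3 kcal/mol that eight of ten keep; the oxazol-2-yl member has the lower barrier in the gas phase and in the conductor-like model of acetonitrile alike: the order holds.

How often such an estimate holds was counted on some computed cases of the class; for further cases it may hold less often.

Each member's transition state is a chair; the boat paths are not compared here.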